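`C[C@H:6]1[O:8][C:5](=O)[CH2:7][CH:1]=[C:9]1C1CC1>>C/[CH:6]=[C:9](\C1CC1)[CH:1]=[CH2:7].O=[C:5]=[O:8]`

`CC(C)[C:9]1=[CH:1][CH2:7][C:5](=O)[O:8][C@H:6]1C>>CC(C)/[C:9]([CH:1]=[CH2:7])=[CH:6]\C.O=[C:5]=[O:8]`

One class holds both reactions shown: taken from left to right as drawn, either one is a retro-hetero-Diels-Alder loss of carbon dioxide from a 3,6-dihydro-2-pyranone to a diene.

Same in both the cyclopropyl member and the isopropyl member: the left-hand side is one six-membered cyclic ester, and the right-hand side is two molecules, a diene and carbon dioxide. In ring order the left-hand atoms are C6, O8, C5, C7, C1 and C9, with a methyl group on C6, a carbonyl oxygen on C5 and a double bond between C1 and C9. Two bonds break, C7-C5 and C6-O8, and the ring is gone. C5 and O8 end up in carbon dioxide, where O8-C5 rises to a double bond. C7, C1, C9 and C6 make up the chain of the diene: C7-C1 rises to a double bond, C9-C6 rises to a double bond, and C1-C9 drops to a single bond. The stereocentre at C6 is gone too.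

The one changed group stands on C9: a cyclopropyl group, joined through a ring carbon, in the cyclopropyl member, and an isopropyl group, joined through its central carbon, in the isopropyl member. On the left, C9 is a ring carbon next to C6, the atom that loses O8. On the right, C9 is an inner diene carbon, bonded to C1 and C6. On both sides, then, the group sits directly on an atom whose bonds change.

A difference of 1.0 kcal/mol or less is too close to call; above that, the lower reaction energy is the more negative or less positive one; the four reaction energies are electronic energies, computed for the gas phase; structures are not part of the comparison: reactants and products are those optimised at B3LYP-D3(BJ)/def2-SVP for both levels; both reaction energies are defined alike: the difference between the separate, relaxed molecules of the two sides, with the left-hand side subtracted.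

The reaction energies at M06-2X/def2-TZVP are 4.6 kcal/mol (the cyclopropyl member) and 7.7 kcal/mol (the isopropyl member): the cyclopropyl member is lower in reaction energy by 3.1 kcal/mol.

The cyclopropyl member's reaction energy at ωB97M-V/def2-TZVP amounts to 5.3 kcal/mol, the isopropyl member's to 8.1 kcal/mol, so that the cyclopropyl member lies 2.8 kcal/mol lower.

Run the isopropyl member's reaction forwards and the cyclopropyl member's backwards, on paper: the energy of that exchange is the isopropyl member's reaction energy less the cyclopropyl member's.

From M06-2X/def2-TZVP to ωB97M-V/def2-TZVP, +0.7 kcal/mol is the shift of the cyclopropyl member's reaction energy and +0.4 kcal/mol that of the isopropyl member's; that takes the difference from +3.1 kcal/mol to +2.8 kcal/mol: a change of 0.3 kcal/mol.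

For 387 pairs from 306 reactions of the class, this change of level shifts a reaction energy by 0.3 kcal/mol and the difference within a pair by 0.3 kcal/mol, median sizes; in eight pairs out of ten the difference changes by at most 0.6 kcal/mol; of 272 pairs with a lower member at M06-2X/def2-TZVP, that member is still the lower at ωB97M-V/def2-TZVP in 255, the other one in none, and the call is too close in 17; that count includes this pair.

In the case of one more pair from this class, take the difference at ωB97M-V/def2-TZVP to be its value at M06-2X/def2-TZVP: within 0.6 kcal/mol of that value eight times out of ten; the ranking is kept in 255 of 272 ranked pairs; for a single reaction energy the median shift, 0.3 kcal/mol, is not above the 0.3 kcal/mol by which a difference changes; the accuracy of either level is not what these counts test.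

For this pair the rule is off by 0.3 kcal/mol, a miss within the 0.6 kcal/mol that covers eight pairs in ten; the ranking is the same both times: the cyclopropyl member lies lower at M06-2X/def2-TZVP and at ωB97M-V/def2-TZVP.

How often such an estimate holds was counted on some computed cases of the class; for further cases it may hold less often.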